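The difluoromethyl member: `FC(F)[C:1]#[N+:5][S-:9].C/[N:7]=[CH:4]/CC(F)F>>C[N:7]1[C:1](C(F)F)=[N:5][S:9][C@@H:4]1CC(F)F`

The cyanomethyl member: `N#CC[C:1]#[N+:5][S-:9].C/[N:7]=[CH:4]/CC(F)F>>C[N:7]1[C:1](CC#N)=[N:5][S:9][C@H:4]1CC(F)F`

One class holds both reactions shown: taken from left to right as drawn, either one is a 1,3-dipolar cycloaddition of a nitrile sulfide to an imine.

The two reactions differ in one group: the difluoromethyl member has a difluoromethyl group on C1 where the cyanomethyl member has a cyanomethyl group. On the left-hand side of each stands a nitrile sulfide, with C1 triply bonded to N5, N5 bonded to S9, a positive formal charge on N5 and a negative one on S9. Beside it stands an imine, in which N7 carries a methyl group and is doubly bonded to C4, and C4 carries a difluoroethyl group. On the right-hand side of each stands one molecule with a five-membered ring of N7, C1, N5, S9 and C4. Two bonds form, in both reactions alike: C1-N7 and S9-C4. N7-C4 drops to a single bond, and C1-N5 drops to a double bond. No bond between labelled atoms breaks, and the formal charges on N5 and S9 are absent from the right-hand side. The changed group stands on C1 on both sides, on an atom whose bonds change: on the left-hand side C1 is the nitrile carbon, on the right-hand side the ring carbon between N7 and N5.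

In the solvent model no structure is relaxed again: reactants and products stand as optimised in the gas phase; a reaction energy is, for both members, the difference between the separate, relaxed molecules of the two sides, left-hand side subtracted from right-hand side; lower means further towards the negative; at 1.0 kcal/mol or less apart, two reaction energies are too close to call; neither the kind of energy nor the level changes: each number is an electronic reaction energy at B3LYP-D3(BJ)/def2-SVP.

In the gas phase the reaction energy of the difluoromethyl member is -50.9 kcal/mol and that of the cyanomethyl member -50.9 kcal/mol: to the tenth the two values agree, too close to call.

In a conductor-like polarizable continuum model of toluene, -50.2 kcal/mol is computed as the reaction energy of the difluoromethyl member, -49.0 kcal/mol as that of the cyanomethyl member; the difluoromethyl member's reaction energy is the lower of the two, by 1.2 kcal/mol.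

The difference, the cyanomethyl member's reaction energy less the difluoromethyl member's, is itself a reaction energy: that of a formal exchange, the cyanomethyl member's reaction run forwards and the difluoromethyl member's run backwards.

The step from the gas phase to the conductor-like model of toluene changes the reaction energy of the difluoromethyl member by +0.7 kcal/mol and that of the cyanomethyl member by +1.9 kcal/mol; the difference between the two changes by 1.2 kcal/mol, from 0.0 kcal/mol to +1.2 kcal/mol.

Within the class (67 counted pairs from 56 reactions), one reaction energy shifts by 1.3 kcal/mol and a pair's difference by 0.9 kcal/mol (median sizes); in eight pairs out of ten the difference changes by 1.2 kcal/mol at most; of 51 pairs with a lower member in the gas phase, that member is still the lower in the conductor-like model of toluene in 50, the other one in none, and the call is too close in 1; this pair was itself counted.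

Given a further pair from this class, carry the difference in the gas phase over unchanged; eight times out of ten the difference in the conductor-like model of toluene lies within 1.2 kcal/mol of that; the ranking is kept in 50 of 51 ranked pairs; single reaction energies are shifted more, but less than twice as much: 1.3 kcal/mol against 0.9 kcal/mol in the median; whether the continuum model is right in itself, these counts do not say.

For this pair the rule is off by 1.2 kcal/mol, a miss within the 1.2 kcal/mol that covers eight pairs in ten; in the gas phase no lower member can be named, while in the conductor-like model of toluene the difluoromethyl member lies lower.

How often such an estimate holds was counted on some computed cases of the class; for further cases it may hold less often.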